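`Fc1c(F)c(F)c([C@H:3]2[CH:11]=[CH:8][CH2:1][CH:6]=[CH:5]2)c(F)c1F`

Which bonds have to be made and broken, with H3-H1 among them, in `Fc1c(F)c(F)c([C@H:3]2[CH:11]=[CH:8][CH2:1][CH:6]=[CH:5]2)c(F)c1F>>Fc1c(F)c(F)c(-[c:3]2[cH:11][cH:8][cH:1][cH:6][cH:5]2)c(F)c1F.[H][H]`?

As drawn, from left to right, this step is a loss of dihydrogen from a cyclohexa-1,4-diene to an arene.

H3-H1 is the one bond to be made, and H3-C3 and C1-H1 are the two to be broken. The reactant holds two rings. One is a benzene ring with five fluorine atoms, and its sixth carbon is bonded to C3 of the other ring. That other ring has six carbons, and read round the ring they are C3, C11, C8, C1, C6 and C5. C3 is a saturated ring carbon: it bears H3, the pentafluorophenyl group and its ring neighbours C11 and C5. C1 is the other saturated ring carbon, a methylene carbon bonded to C8 and C6. It bears H1 and a second hydrogen that carries no label and stays on C1 through the step. The two double bonds of the reactant are C11-C8 and C6-C5, and each of the four carbons C11, C8, C6 and C5 bears one hydrogen. H3 and H1 therefore start on two different ring carbons, with a double bond on each route between them, and they end bonded to each other in a separate molecule of dihydrogen. Inside the ring, C3-C11, C3-C5, C8-C1 and C1-C6 each gain double-bond character, while C11-C8 and C6-C5 drop in bond order from the drawn double bonds. The bond from C3 to the fluorinated ring stands outside the list of changes. New in the product is a second benzene ring, built from the six carbons C3 to C5 as read above, in which C3 bears the pentafluorophenyl group and C1 bears one hydrogen.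

Counted from the reactant at its lowest located minimum; in this class one molecule passes through the saddle point; all at B3LYP-D3(BJ)/def2-SVP in the gas phase, the geometries and harmonic frequencies too. Zero-point energy is what a molecule's vibrations keep at absolute zero; a barrier takes in its change from starting point to saddle point. A correction of -5.0 kcal/mol leads from 46.3 kcal/mol in electronic energy to 41.3 kcal/mol with zero-point energy. 74 reactions counted for the class: a median correction of -4.6 kcal/mol, four in five between -5.0 kcal/mol and -4.4 kcal/mol. A margin of 0.4 kcal/mol around the electronic barrier less 4.6 kcal/mol took in at least four in five of these reactions: keep it for a further reaction. What the median correction gives here, 41.7 kcal/mol, misses the computed 41.3 kcal/mol by 0.4 kcal/mol: inside the margin.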